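Which groups sit on the reacting atoms? The step as drawn is `C[N:8]=[N+:1]=[N-:5].Fc1ccccc1C[C:7]#[CH:3]>>C[n:8]1[n:1][n:5][c:7](Cc2ccccc2F)[cH:3]1`. The step drawn here, read from left to right, is a 1,3-dipolar cycloaddition of an azide to an alkyne.

What does each end of the azide carry? In the azide `C[N:8]=[N+:1]=[N-:5]`, the nitrogen chain runs N8, N1, N5. A methyl group sits on N8, N1 carries the formal positive charge and N5 the formal negative charge, with no further group on either.

What does each alkyne carbon carry? In the alkyne `[CH:3]#[C:7]Cc1ccccc1F`, a triple bond joins C3 and C7. C3 bears one hydrogen. C7 bears a methylene group, and this methylene carries a benzene ring. Fluorine stands on the ring carbon adjacent to the one bonded to the methylene.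

Which atoms become bonded? Two bonds form: N8-C3 joins the methyl-bearing nitrogen to the hydrogen-bearing carbon, and N5-C7 joins the terminal nitrogen to the carbon with the methylene group.

What is new in the product? The product `C[n:8]1[cH:3][c:7](Cc2ccccc2F)[n:5][n:1]1` contains a five-membered ring of three nitrogens and two carbons, with the fluorophenylmethyl group as its substituent on C7.

Counted from the complex of the two partners: electronic energies, gas phase, geometries from B3LYP-D3(BJ)/def2-SVP throughout. The barrier of this step: 25.5 kcal/mol at M06-2X/def2-TZVP; 23.3 kcal/mol at ωB97M-V/def2-TZVP; the move, -2.2 kcal/mol. In its class 93 steps are computed alike, median move -2.4 kcal/mol; between -2.8 kcal/mol and -1.9 kcal/mol fall eight of ten moves: this step lies inside that span. For a next step of this class computed alike, add the class's median to its barrier at M06-2X/def2-TZVP and allow 0.5 kcal/mol either way for the barrier at ωB97M-V/def2-TZVP: in eight of ten cases or more a counted step stayed within the allowance. Taken as it is, this step's barrier at M06-2X/def2-TZVP misses the one at ωB97M-V/def2-TZVP by 2.2 kcal/mol; once the median is added the distance is 0.2 kcal/mol (the sum: 23.1 kcal/mol): within the allowance. This step is one of the 93 steps counted.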